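At what price do two new bonds close this ring? The step as drawn is `CC(C)/[CH:2]=[S+:9]/[O-:6].CO/[CH:1]=[CH:7]\C>>CO[C@@H:1]1[C@@H:2](C(C)C)[S:9][O:6][C@@H:7]1C`. As drawn, from left to right, this step is a 1,3-dipolar cycloaddition of a sulfine (a thiocarbonyl oxide) to an alkene. This sulfine has two forms, and this step starts from the one with the larger group on carbon across from the oxygen; its barrier and reaction energy count from that form alone. To keep the atoms apart, partner A is `CC(C)/[CH:2]=[S+:9]/[O-:6]`, which bears C2, O6 and S9, and partner B is `C/[CH:7]=[CH:1]\OC`, which bears C1 and C7.

Start with what the drawing settles. In partner A, C2 carries an isopropyl group and one hydrogen and is double-bonded to S9, and S9 carries O6; the formal positive charge stands on S9 and the formal negative charge on O6. In partner B, C1 carries a methoxy group, C7 carries a methyl group, and the two share a double bond. Two bonds must form: C2-C1 and O6-C7. They close a five-membered ring of C1, C2, S9, O6 and C7. In the product, C2-S9 drops to a single bond and C1-C7 drops to a single bond.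

The drawing leaves the rest open. How far have the new bonds come at the saddle point? Which partner gives electrons? What does it cost to bend each molecule into shape?

Begin with the geometry. The calculated saddle point is an exo structure whose reacting atoms form a ring of five, with 2.16 Å for C2-C1 and 2.19 Å for O6-C7 at the transition state. Those lengths need a yardstick, and it is a C2-C1 distance of 1.54 Å at the product end of the path and an O6-C7 distance of 1.43 Å. Distances alone leave the electrons uncounted. Charges are IAO charges and bond orders are Wiberg bond orders in the IAO basis, at B3LYP-D3(BJ)/def2-SVP. The calculation has a C2-C1 bond order of 0.40 at the transition state and an O6-C7 bond order of 0.31. The two forming bonds have made 37% of their change in bond order on average, and the transition state is early. Among the bonds already present in the partners, the optimised structure has a C2-S9 bond order of 1.30 at the transition state, a C1-C7 bond order of 1.46 and an S9-O6 bond order of 1.13. Does the path stop anywhere on the way? The path has a single stage.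

Now the direction of electron flow, tested first on the orbitals. The gap from the HOMO of partner A to the LUMO of partner B at B3LYP-D3(BJ)/def2-SVP, 7.5 eV, is larger than the gap from the HOMO of partner B to the LUMO of partner A at B3LYP-D3(BJ)/def2-SVP, 3.9 eV. In the charges, partner B has given up 0.10 e of charge at the transition state.

Energies come next. The setting, unless another is named: free energy (low modes after Grimme, 1 M), ωB97M-V/def2-TZVP//B3LYP-D3(BJ)/def2-SVP, the gas phase, with a barrier measured from the complex of the two partners. What does the bending cost, and how much comes back from the contact between the partners? The 15.0 kcal/mol of electronic energy to distort partner A, the 11.3 kcal/mol of electronic energy to distort partner B and the electronic interaction energy of -15.1 kcal/mol between them add up to the barrier of 11.2 kcal/mol in electronic energy above the separated molecules at B3LYP-D3(BJ)/def2-SVP in the gas phase.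

That leaves the price asked for at the start. In the calculation it is a 29.1 kcal/mol barrier at ωB97M-V/def2-TZVP//B3LYP-D3(BJ)/def2-SVP in the gas phase, in free energy (low modes after Grimme, 1 M), above the complex of the two partners. And where does the ring end up? The computed step closes with a reaction energy of -22.0 kcal/mol at ωB97M-V/def2-TZVP//B3LYP-D3(BJ)/def2-SVP in the gas phase, in free energy (low modes after Grimme, 1 M), between the minima at the two ends of the path.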